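`C[N+:4]([CH-:9][C:2](Cl)=[CH2:3])=[CH2:7]>>C[N:4]1[CH:9]=[C:2](Cl)[CH2:3][CH2:7]1`

`C[Si](C)(C)[C:2](=[CH2:3])[CH-:9][N+:4](C)=[CH2:7]>>C[Si](C)(C)[C:2]1=[CH:9][N:4](C)[CH2:7][CH2:3]1`

As drawn, from left to right, either reaction is a 1,5-electrocyclisation of a C-vinyl azomethine ylide.

One thing changes between the two drawings: the group on C2, a chlorine atom in the chloro member and a trimethylsilyl group in the trimethylsilyl member. The rest of the drawing is shared, and what I say next goes for both members. The starting material is an open chain of five atoms, C7, N4, C9, C2 and C3, with a methylene at each end. N4 carries a methyl group and the positive charge and is double-bonded to C7; C9 carries one hydrogen and the negative charge; C2 is double-bonded to C3. Closing the chain means joining its two ends: C7-C3 forms, and it is the one new bond. Nothing is cut. C2-C3 drops to a single bond, C9-C2 rises to a double bond, and N4-C7 drops to a single bond. The changed group stays on C2, an atom that takes on no new partner but stands directly next to C3, one of the two atoms that join up. The product is a neutral five-membered ring of N4, C9, C2, C3 and C7, with the methyl group still on N4, the ring double bond between C9 and C2, and methylene groups at C3 and C7.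

The two barriers have one kind of zero: the reactant at its lowest located minimum; the kind of energy and the medium stay the same throughout: electronic energy, in the gas phase; two barriers that lie 1.0 kcal/mol or less apart count as too close to call; each structure is the one optimised at B3LYP-D3(BJ)/def2-SVP, whatever the level of its energy.

At B3LYP/def2-SVP, the chloro member has a barrier of 11.1 kcal/mol and the trimethylsilyl member one of 8.6 kcal/mol; the trimethylsilyl member's is the lower by 2.5 kcal/mol.

At B3LYP-D3(BJ)/def2-SVP the barrier is 10.6 kcal/mol for the chloro member and 8.2 kcal/mol for the trimethylsilyl member; the gap is 2.4 kcal/mol, and the lower barrier is the trimethylsilyl member's.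

Set against B3LYP/def2-SVP, B3LYP-D3(BJ)/def2-SVP moves the chloro member's barrier by -0.5 kcal/mol and the trimethylsilyl member's by -0.4 kcal/mol; the gap between the two, counted as the trimethylsilyl member's barrier less the chloro member's, changes from -2.5 kcal/mol to -2.4 kcal/mol, by 0.1 kcal/mol.

Taking the counted pairs of the class together, 123 pairs of 79 reactions, 0.2 kcal/mol is the median size of a barrier's move and 0.1 kcal/mol that of a gap's; eight of ten gaps move by 0.6 kcal/mol or less; counted over the 65 pairs whose gap is called at B3LYP/def2-SVP: the same order at B3LYP-D3(BJ)/def2-SVP in 59, the other order in none, too close to call in 6; the count holds this pair too.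

If a further pair of this class is in question, carry the gap over from B3LYP/def2-SVP to B3LYP-D3(BJ)/def2-SVP unchanged and allow 0.6 kcal/mol, which covers eight cases of ten; a barrier by itself moves by 0.2 kcal/mol in the median, at least twice as far as a gap (0.1 kcal/mol); what is counted is how the change of level carries through a pair, not the error of either level.

This pair's own move of the gap, 0.1 kcal/mol, lies within the 0.6 kcal/mol of eight in ten; the pair's order holds: the trimethylsilyl member has the lower barrier at B3LYP/def2-SVP and at B3LYP-D3(BJ)/def2-SVP.

How often such an estimate holds was counted on some computed cases of the class; for further cases it may hold less often.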